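Right, structures first. `c1cc(C2OCCO2)[c:7]([N:5]=[N+:9]=[N-:2])[n:3]c1>>c1cc(C2OCCO2)[c:7]2[n:5][n:9][n:2][n:3]2c1` The azide chain N5, N9, N2 hangs on C7, with N5 as the attached atom and N2 as the free end. C7 is a carbon of the pyridine ring and has two ring neighbours. One is the ring nitrogen N3. The other is a ring carbon that carries the dioxolane ring. No bond of the dioxolane changes in the step as drawn. I look at the free end N2 and at N3. N3-N2 forms, and that is the one new bond. The product carries a five-membered ring fused onto the six-membered ring. As drawn, from left to right, this step is an azide-tetrazole ring closure.

Now the open questions. How high is the saddle point? What is the reaction energy? How far does each number differ from level to level?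

The saddle point and the minima on both sides were optimised at B3LYP-D3(BJ)/def2-SVP, and every other level here is a single point on those geometries. I fix the convention now: the level is B3LYP-D3(BJ)/def2-SVP in the gas phase and the energies are given in electronic energy, unless something else is named; a barrier is counted from the reactant at its lowest located minimum. I start at the geometry's own level, where the calculation finds a barrier in electronic energy above the reactant at its lowest located minimum at B3LYP-D3(BJ)/def2-SVP in the gas phase that comes to 20.2 kcal/mol. For the overall step I note a reaction energy of -0.5 kcal/mol in electronic energy between the separate, relaxed molecules of the two sides at B3LYP-D3(BJ)/def2-SVP in the gas phase.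

Next I keep the basis set and swap the functional. What does the saddle point cost now? I get a barrier in electronic energy above the reactant at its lowest located minimum at PBE0-D3(BJ)/def2-SVP//B3LYP-D3(BJ)/def2-SVP in the gas phase that comes to 20.5 kcal/mol. Set against B3LYP-D3(BJ)/def2-SVP, PBE0-D3(BJ)/def2-SVP//B3LYP-D3(BJ)/def2-SVP moves the barrier, counted from the reactant at its lowest located minimum, by 0.3 kcal/mol, which counts as about the same, both in electronic energy in the gas phase. The overall step comes with a reaction energy of -4.5 kcal/mol in electronic energy between the separate, relaxed molecules of the two sides at PBE0-D3(BJ)/def2-SVP//B3LYP-D3(BJ)/def2-SVP in the gas phase.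

I move on to one functional with two basis sets. The first of the pair yields a barrier in electronic energy above the reactant at its lowest located minimum at M06-2X/6-31G(d)//B3LYP-D3(BJ)/def2-SVP in the gas phase that comes to 21.4 kcal/mol. Set against B3LYP-D3(BJ)/def2-SVP, M06-2X/6-31G(d)//B3LYP-D3(BJ)/def2-SVP raises the barrier, counted from the reactant at its lowest located minimum, by 1.2 kcal/mol, both in electronic energy in the gas phase. I write down a reaction energy of -6.2 kcal/mol in electronic energy between the separate, relaxed molecules of the two sides at M06-2X/6-31G(d)//B3LYP-D3(BJ)/def2-SVP in the gas phase.

Now the second basis set. Here I have a barrier in electronic energy above the reactant at its lowest located minimum at M06-2X/def2-TZVP//B3LYP-D3(BJ)/def2-SVP in the gas phase that comes to 23.1 kcal/mol. Set against B3LYP-D3(BJ)/def2-SVP, M06-2X/def2-TZVP//B3LYP-D3(BJ)/def2-SVP raises the barrier, counted from the reactant at its lowest located minimum, by 2.9 kcal/mol, both in electronic energy in the gas phase. Beside it goes a reaction energy of -3.5 kcal/mol in electronic energy between the separate, relaxed molecules of the two sides at M06-2X/def2-TZVP//B3LYP-D3(BJ)/def2-SVP in the gas phase.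

One level remains, and I take it the same way. The computed climb is a barrier in electronic energy above the reactant at its lowest located minimum at ωB97X-D/6-311+G(d,p)//B3LYP-D3(BJ)/def2-SVP in the gas phase that comes to 20.4 kcal/mol. The overall step carries a reaction energy of -5.1 kcal/mol in electronic energy between the separate, relaxed molecules of the two sides at ωB97X-D/6-311+G(d,p)//B3LYP-D3(BJ)/def2-SVP in the gas phase. Set against B3LYP-D3(BJ)/def2-SVP, ωB97X-D/6-311+G(d,p)//B3LYP-D3(BJ)/def2-SVP moves the barrier, counted from the reactant at its lowest located minimum, by 0.2 kcal/mol, which counts as about the same, both in electronic energy in the gas phase.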